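`O=[C:5]1[CH2:6]/[C:2](=C\c2ccoc2)[O:1]1`

The bonds that have to be broken or made double, C6-C2, C5-O1, C6-C5 and O1-C2, are the four sides of the ring in `O=[C:5]1[CH2:6]/[C:2](=C\c2ccoc2)[O:1]1>>O=[C:5]=[CH2:6].C(c1ccoc1)=[C:2]=[O:1]`. The step drawn here, read from left to right, is a [2+2] cycloreversion of a 4-alkylidene beta-lactone to two ketenes.

Start with the one molecule on the left, `O=[C:5]1[CH2:6]/[C:2](=C\c2ccoc2)[O:1]1`. Its ring holds four atoms, O1, C2, C6 and C5, in that order around the ring. C5 is the lactone carbonyl carbon: it carries the carbonyl oxygen outside the ring and is bonded to the ring oxygen O1 and to C6. C6 is a methylene carbon with two hydrogens, bonded to C5 and to C2. C2 is the alkylidene carbon: besides O1 and C6, it has a double bond to a carbon outside the ring. That outside carbon carries one hydrogen and a furan ring, joined through a furan carbon that is not next to the furan oxygen. The double bond from C2 to that carbon is drawn on both sides of the arrow, and the furan ring is drawn unchanged.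

C6-C2 breaks and C5-O1 breaks. These two bonds are opposite sides of the ring and share no atom, so the ring comes apart into two pairs of atoms, C5 with C6 and C2 with O1. C6-C5 rises to a double bond, and O1-C2 rises to a double bond. The right side holds two ketenes, `[CH2:6]=[C:5]=O` and `[O:1]=[C:2]=Cc1ccoc1`. C5 now bears two double bonds, one to its carbonyl oxygen and one to C6, which keeps its two hydrogens. C2 now bears two double bonds too, one to O1 and one to the carbon that carries the furan ring.

Counted from the reactant at its lowest located minimum; in this class one molecule passes through the saddle point; all at B3LYP-D3(BJ)/def2-SVP in the gas phase, the geometries and harmonic frequencies too. The energy that vibrations keep at absolute zero, the zero-point energy, differs between starting point and saddle point: that difference is added. A correction of -3.1 kcal/mol leads from 49.2 kcal/mol in electronic energy to 46.1 kcal/mol with zero-point energy. Over 55 counted reactions of the class: a median of -2.8 kcal/mol, -3.1 kcal/mol to -2.6 kcal/mol for four in five. For a further reaction of the class: its electronic barrier less 2.8 kcal/mol, margin 0.3 kcal/mol: enough in at least four of five counted reactions. For this reaction the median correction gives 46.4 kcal/mol, the computed barrier 46.1 kcal/mol: a gap of 0.3 kcal/mol, inside the margin.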